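`CN(C)/[C:5](O)=[CH:2]\[NH2:3]`

What has to change for this step to happen at all? C5-H2 forms and C2-H2 breaks: a hydrogen leaves one carbon of the carbon-carbon double bond and settles on its neighbour. The reactant is `CN(C)/[C:5](O)=[CH:2]\[NH2:3]`, where C5 bears the dimethylamino group and the hydroxyl group, and C2 bears H2 and the amino nitrogen N3. The product is `CN(C)[CH:5](O)[C-:2]=[NH2+:3]`. In it C5 has four single bonds, C5-C2 drops to a single bond, and N3-C2 rises to a double bond. The drawn product puts a negative formal charge on C2 and a positive one on N3. Written whole, the step is `CN(C)/[C:5](O)=[CH:2]\[NH2:3]>>CN(C)[CH:5](O)[C-:2]=[NH2+:3]`.

What does the saddle point look like? The hydrogen passes between two carbons that are bonded to each other, and at the saddle point the reacting atoms C2, C5 and H2 form a ring of three atoms.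

Before any energy is quoted, a sceptic asks what kind of number it is and where it is counted from. Throughout, the level is B3LYP-D3(BJ)/def2-SVP in the gas phase and the energies are given in electronic energy, unless something else is named; a barrier is counted from the minimum at the reactant end of the path. The saddle point and the minima on both sides of it were optimised there, and the other levels are single points on those structures.

That leaves several things open. How far does the barrier move when the dispersion term is left out? How far does it move when the energy is taken at another level? How high is the barrier itself in each case?

Take the dispersion term to begin with: at B3LYP-D3(BJ)/def2-SVP, in electronic energy, the D3(BJ) dispersion term moves the barrier, counted from the minimum at the reactant end of the path, by 0.0 kcal/mol, which counts as about the same.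

Next comes the change of level: set against B3LYP-D3(BJ)/def2-SVP, ωB97M-V/def2-TZVP//B3LYP-D3(BJ)/def2-SVP lowers the barrier, counted from the minimum at the reactant end of the path, by 1.8 kcal/mol, both in electronic energy in the gas phase.

With the shifts stated, the heights can be asked for in the same order of levels. For the geometry's own level the calculation gives a barrier of 56.4 kcal/mol in electronic energy above the minimum at the reactant end of the path at B3LYP-D3(BJ)/def2-SVP in the gas phase. With the dispersion term removed it gives a barrier of 56.4 kcal/mol in electronic energy above the minimum at the reactant end of the path at B3LYP/def2-SVP//B3LYP-D3(BJ)/def2-SVP in the gas phase. For the remaining level it gives a barrier of 54.6 kcal/mol in electronic energy above the minimum at the reactant end of the path at ωB97M-V/def2-TZVP//B3LYP-D3(BJ)/def2-SVP in the gas phase.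

And what does the product end of the path cost relative to the reactant end? Here the calculation gives a 29.5 kcal/mol reaction energy in electronic energy between the minima at the two ends of the path at B3LYP-D3(BJ)/def2-SVP in the gas phase. The next entry is a 30.0 kcal/mol reaction energy in electronic energy between the minima at the two ends of the path at B3LYP/def2-SVP//B3LYP-D3(BJ)/def2-SVP in the gas phase. The series closes with a 26.1 kcal/mol reaction energy in electronic energy between the minima at the two ends of the path at ωB97M-V/def2-TZVP//B3LYP-D3(BJ)/def2-SVP in the gas phase.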